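`Fc1cccc([C:6]2=[CH:11][CH2:4][CH:5]=[CH:9][CH2:7]2)c1`

A: H4-H7 has to form, and H4-C4 and C7-H7 have to break, in `Fc1cccc([C:6]2=[CH:11][CH2:4][CH:5]=[CH:9][CH2:7]2)c1>>Fc1cccc(-[c:6]2[cH:11][cH:4][cH:5][cH:9][cH:7]2)c1.[H][H]`. The step drawn here, read from left to right, is a loss of dihydrogen from a cyclohexa-1,4-diene to an arene.

B: Read the ring for me. Which atoms does it hold?

A: Six: C6, C11, C4, C5, C9 and C7, in that order around the ring. C6 carries the fluorophenyl group. C6 and C11 share a double bond, and so do C5 and C9.

B: And the two carbons that lose hydrogen?

A: C4 lies between C11 and C5, and C7 lies between C6 and C9. Both are saturated ring carbons, and they stand across the ring from each other. H4 sits on C4, H7 sits on C7.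

B: So the new bond joins a hydrogen on C4 to a hydrogen on C7. What of the ring bonds?

A: All six are involved. C4-C11, C4-C5, C6-C7, C7-C9, C11-C6 and C9-C5 all belong to the arene ring on the right-hand side of the reaction, where the fluorophenyl group still stands on C6, and the two hydrogens leave as a molecule of their own.

B: Then here is what stays open. Do the two carbon-hydrogen bonds change in one movement, or one after the other? How many stages does the path have? Where on it does the transition state lie, and how high is the barrier?

A: Let us walk the path from the reactant end and take them as they come. Two conventions go with everything from here on. Unless something else is named, an energy here is an electronic energy at B3LYP-D3(BJ)/def2-SVP in the gas phase, and a barrier is counted from the minimum at the reactant end of the path. The charges are IAO charges and the bond orders are of Wiberg's kind, in the IAO basis.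

B: Start with the place of the transition state. Where along the path does it stand?

A: The transition state lies at 35% of the stretch of the path in which the bonds change.

B: What is there to look at in the molecule at that place?

A: Three distances: the new contact between H4 and H7, and the two old bonds on C4 and C7. 35% into the stretch of the path in which the bonds change, the electronic energy at B3LYP-D3(BJ)/def2-SVP in the gas phase stands at 46.2 kcal/mol above the minimum at the reactant end of the path; H4-H7 is 1.03 Å long (bond order 0.42), H4-C4 is 1.50 Å long (0.46), C7-H7 is 1.50 Å long (0.47).

B: How does that place count, going by the bonds themselves?

A: Judged by how far the bond changes have come, the transition state is central.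

B: And the height of the climb?

A: The climb comes out as a barrier of 46.2 kcal/mol in electronic energy above the minimum at the reactant end of the path at B3LYP-D3(BJ)/def2-SVP in the gas phase, and beside it stands a barrier of 49.5 kcal/mol in electronic energy above the minimum at the reactant end of the path at ωB97M-V/def2-TZVP//B3LYP-D3(BJ)/def2-SVP in the gas phase.

B: Now the pair on C4 and C7. One movement or two?

A: Along the path H4-C4 and C7-H7 change together. H4-C4 and C7-H7 are about equally far along at the transition state.

B: And the number of stages?

A: The path has a single stage.

B: Where do I look next?

A: At the same three bonds, further on along the path. 94% into the stretch of the path in which the bonds change, the electronic energy at B3LYP-D3(BJ)/def2-SVP in the gas phase stands at 21.5 kcal/mol above the minimum at the reactant end of the path; H4-H7 is 0.77 Å long (bond order 0.93), H4-C4 is 2.10 Å long (0.05), C7-H7 is 2.08 Å long (0.05). At 94% of that stretch the path is not yet at its end: the energy there lies 24.4 kcal/mol above the minimum at the product end of the path. The step has a -2.9 kcal/mol reaction energy in electronic energy between the minima at the two ends of the path at B3LYP-D3(BJ)/def2-SVP in the gas phase.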